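What can be read off the drawings before any energy is asked for? The methyl member starts from `C[C:8](=O)[C:9](O)(O)[C:2](O)=[O:5]` and ends at `C[C:8](=O)[O:5][C:2](O)=[C:9](O)O`; the hydrogen member starts from `O=[CH:8][C:9](O)(O)[C:2](O)=[O:5]` and ends at `O=[CH:8][O:5][C:2](O)=[C:9](O)O`. In both, C8 is an acyl carbon joined to C9, which bears two hydroxyl groups and the acid carbon C2, and O5 is the doubly bonded oxygen on C2. C8-O5 forms and C9-C8 breaks, and the acyl group moves from carbon to oxygen. The reacting atoms C8, O5, C2 and C9 make a ring of four atoms at the transition state. The one group that varies stands on C8 itself, an atom that takes part in both of these bonds.

What would one expect from that alone? The forecaster reasoned that a methyl group would feed electron density into the acyl carbon and that O5 would then find it a poorer target. It also thought that the methyl group would take up room at a carbon that should carry two partial bonds in a tight ring. The forecaster concluded that both effects would point one way, toward a lower barrier with hydrogen, and guessed a gap of a few units.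

An energy needs its convention named: the level is ωB97M-V/def2-TZVP//B3LYP-D3(BJ)/def2-SVP in the gas phase and the energies are given in electronic energy, unless something else is named; a barrier is counted from the minimum at the reactant end of the path. On the order of the two members, the blind forecast that the hydrogen member would have the lower barrier holds: the barrier in electronic energy above the minimum at the reactant end of the path at ωB97M-V/def2-TZVP//B3LYP-D3(BJ)/def2-SVP in the gas phase for the methyl member, 58.8 kcal/mol, is higher than that for the hydrogen member, 53.1 kcal/mol. As to the size of the difference: the blind forecast of 3.0 kcal/mol for the gap by which the hydrogen member would lie below the other, both barriers taken in electronic energy above the minimum at the reactant end of the path at ωB97M-V/def2-TZVP//B3LYP-D3(BJ)/def2-SVP in the gas phase, came out 2.7 kcal/mol too small. Stated from one member to the other, the barrier in electronic energy above the minimum at the reactant end of the path at ωB97M-V/def2-TZVP//B3LYP-D3(BJ)/def2-SVP in the gas phase of the methyl member lies 5.7 kcal/mol above that of the hydrogen member.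

How do the two saddle points look? The varied group stands on C8. The bond to ask about next is the new one, and in the optimised structures C8-O5 at the transition state of the methyl member, 1.67 Å, is longer than that bond at the transition state of the hydrogen member, 1.62 Å. For the bond that is given up, C9-C8 at the transition state of the hydrogen member, 2.03 Å, is shorter than that bond at the transition state of the methyl member, 2.08 Å. As to the place along the path, the transition state is central in both members.

Where does the charge sit? One convention is needed here: the bond orders are of Wiberg's kind, in the IAO basis and the charges are IAO charges, at B3LYP-D3(BJ)/def2-SVP. On the substituted carbon, the charge on C8 at the transition state of the methyl member, 0.41 e, is more positive than that at the transition state of the hydrogen member, 0.27 e. On its departing neighbour, the charge on C9 at the transition state of the hydrogen member, 0.28 e, and that at the transition state of the methyl member, 0.28 e, are about the same.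

And where does the step end? The calculation finds that the reaction energy in electronic energy between the minima at the two ends of the path at ωB97M-V/def2-TZVP//B3LYP-D3(BJ)/def2-SVP in the gas phase for the methyl member, 26.3 kcal/mol, is higher than that for the hydrogen member, 21.8 kcal/mol.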